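`C[CH2:9][B:5]1OCCO1.C1COC([C:8](=[O:6])[OH:4])O1`

I start with what is drawn. B5 carries the ethyl group through C9, and it sits in a five-membered ring with two oxygens. C8 carries a doubly bonded O6 and an O4 that bears H4. C8 also stands on a second five-membered ring with two oxygens. I write the step out: `C[CH2:9][B:5]1OCCO1.C1COC([C:8](=[O:6])[OH:4])O1>>C[CH3:9].C1COC([C:8]([O:6][B:5]2OCCO2)=[O:4])O1`. As drawn, from left to right, this step is a protonolysis of a carbon-boron bond by a carboxylic acid through a six-membered ring.

Now I list the changes. B5-O6 forms and C9-H4 forms. B5-C9 breaks and H4-O4 breaks. O4-C8 rises to a double bond, and C8-O6 drops to a single bond.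

How hard should this be? The forecaster reasoned that the boron-carbon bond was strong and too weakly polarized to make C9 basic. The forecaster thought the acid would be only a weak proton donor. The forecaster assumed the ring oxygens would blunt the Lewis acidity of B5. The forecaster argued that the ring on C8 would make O6 a poorer donor. A proton transfer to such a carbon was expected to be sluggish, and the barrier was expected to be high.

What about the energy of the whole step? The forecaster reasoned that the new boron-oxygen bond should be considerably stronger than the lost boron-carbon bond. The two bonds to hydrogen were expected to be closer to each other. The forecaster concluded that this trade should make the step clearly downhill.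

Now I need a number. Unless something else is named, an energy here is an electronic energy at ωB97M-V/def2-TZVP on geometries from B3LYP-D3(BJ)/def2-SVP in the gas phase and a barrier is counted from the separated molecules. The calculation gives a 24.5 kcal/mol barrier above the separated molecules, in electronic energy at ωB97M-V/def2-TZVP//B3LYP-D3(BJ)/def2-SVP in the gas phase. The blind forecast of 37.0 kcal/mol for the barrier in electronic energy above the separated molecules at ωB97M-V/def2-TZVP//B3LYP-D3(BJ)/def2-SVP in the gas phase turned out 12.5 kcal/mol too high.

I change the kind of energy. Zero-point energy is the vibrational energy a molecule keeps even at absolute zero. With that term included, I have a 23.0 kcal/mol barrier above the separated molecules, in electronic energy with zero-point energy at ωB97M-V/def2-TZVP//B3LYP-D3(BJ)/def2-SVP in the gas phase. Enthalpy brings a 22.2 kcal/mol barrier above the separated molecules, in enthalpy at ωB97M-V/def2-TZVP//B3LYP-D3(BJ)/def2-SVP in the gas phase. Free energy comes next, and there I find a 38.4 kcal/mol barrier above the separated molecules, in free energy (harmonic, 1 atm) at ωB97M-V/def2-TZVP//B3LYP-D3(BJ)/def2-SVP in the gas phase. I switch the treatment of the low modes and the standard state, and I reach a 36.1 kcal/mol barrier above the separated molecules, in free energy (low modes after Grimme, 1 M) at ωB97M-V/def2-TZVP//B3LYP-D3(BJ)/def2-SVP in the gas phase.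

Now I hold the geometries and change the method. With the saddle point and the minima on both sides kept as optimised at B3LYP-D3(BJ)/def2-SVP, the barrier in electronic energy above the separated molecules in the gas phase comes to 20.5 kcal/mol at B3LYP-D3(BJ)/def2-SVP, 31.5 kcal/mol at B3LYP/6-31G(d), 22.6 kcal/mol at PBE0-D3(BJ)/def2-TZVP, 27.5 kcal/mol at ωB97X-D/def2-TZVP and 24.5 kcal/mol at ωB97M-V/def2-TZVP.

I turn to the continuum media. The barrier, counted from the separated molecules, rises by 1.2 kcal/mol on the way from the gas phase into the SMD (solvation model based on density) continuum model of toluene, at B3LYP-D3(BJ)/def2-SVP, in electronic energy. Then I take the other medium. The barrier, counted from the separated molecules, rises by 2.0 kcal/mol on the way from the gas phase into the SMD (solvation model based on density) continuum model of acetonitrile, at B3LYP-D3(BJ)/def2-SVP, in electronic energy.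

Where does the step lead? I note a reaction energy of -12.1 kcal/mol between the minima at the two ends of the path, in electronic energy at ωB97M-V/def2-TZVP//B3LYP-D3(BJ)/def2-SVP in the gas phase. The blind forecast of -20.0 kcal/mol for the reaction energy in electronic energy between the separate, relaxed molecules of the two sides at ωB97M-V/def2-TZVP//B3LYP-D3(BJ)/def2-SVP in the gas phase turned out 0.8 kcal/mol too low, which counts as a hit.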